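A: Which bonds change in this step, and how far apart do its two reaction energies lie?

B: Start with the groups at the reacting atoms, as the drawing has them: `[CH2:7]=[O+:1][O-:4].O=C/[CH:2]=[CH:9]/c1ccco1>>O=C[C@@H:2]1[O:4][O:1][CH2:7][C@H:9]1c1ccco1`. The step drawn here, read from left to right, is a 1,3-dipolar cycloaddition of a carbonyl oxide to an alkene.

On the left stand two molecules. The carbonyl oxide `[CH2:7]=[O+:1][O-:4]` has a methylene end at C7, a middle oxygen O1 with the formal positive charge, and a terminal oxygen O4 with the formal negative charge. The alkene `O=C/[CH:2]=[CH:9]/c1ccco1` carries a formyl group on C2 and a furan ring on C9, and these two groups are drawn trans across the double bond. Each alkene carbon also bears one hydrogen. The furan ring is attached through the ring carbon next to its oxygen.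

On the right stands one molecule, `O=C[C@@H:2]1[O:4][O:1][CH2:7][C@H:9]1c1ccco1`. It holds a five-membered ring with two oxygens side by side. Two bonds are new on this side: C7-C9 forms between the methylene end and the carbon bearing the furan ring, and O4-C2 forms between the terminal oxygen and the carbon bearing the formyl group. C7-O1 drops to a single bond, and C9-C2 drops to a single bond. The formal charges on O1 and O4 are gone. C2 and C9 are stereocentres in the product, each drawn with one defined configuration.

In this class two molecules become one; both reaction energies are differences between the separate, relaxed molecules of the two sides, product side less reactant side; geometries, harmonic frequencies and energies are all computed at B3LYP-D3(BJ)/def2-SVP in the gas phase. This step's reaction energy is -56.6 kcal/mol in electronic energy and -52.1 kcal/mol with zero-point energy: a correction of +4.5 kcal/mol. Joining two molecules into one turns part of their free motion into vibrations; each vibration holds zero-point energy even at absolute zero, and the product side carries more of that energy. Class aside, over 22,029 computed steps in which two molecules become one, none larger than 28 non-hydrogen atoms, the corrections centre on a median of +4.5 kcal/mol, with four in five between +3.4 kcal/mol and +5.6 kcal/mol; for a step whose class is not counted, that gives: electronic reaction energy plus 4.5 kcal/mol, margin 1.1 kcal/mol. That count is mostly of cycloadditions, though, and a whole class of any kind can lie outside its margin. The 241 steps counted for this class have their median correction at +5.1 kcal/mol, and four in five of the corrections lie between +4.5 kcal/mol and +5.5 kcal/mol; this step's own correction lies at the lower end of that range. The class's rule gives a further step's reaction energy with zero-point energy as its electronic reaction energy plus 5.1 kcal/mol, give or take 0.6 kcal/mol, that range's farthest reach from its median; a margin here is on the correction alone, not on the reaction energy's own accuracy. For this step the coarser estimate, -52.1 kcal/mol, meets the computed value to the tenth. By the class's median, -56.6 kcal/mol plus 5.1 kcal/mol, the estimate for this step is -51.5 kcal/mol: a gap of 0.6 kcal/mol to the computed -52.1 kcal/mol, inside the class's margin of 0.6 kcal/mol; on this step the rule by the count of molecules is the closer of the two.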